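`C=[C:9](/C(N)=C\C)[C:5](=O)[OH:4]`

A carboxylic acid group sits on C9 of `C=[C:9](/C(N)=C\C)[C:5](=O)[OH:4]`: C5 is its carbon, and O4 is the oxygen that carries H4. The reaction as drawn is `C=[C:9](/C(N)=C\C)[C:5](=O)[OH:4]>>C=[CH:9]/C(N)=C\C.O=[C:5]=[O:4]`. The bonds that change in this step: a carbon-hydrogen bond forms, a carbon-carbon bond breaks, a hydrogen-oxygen bond breaks and a carbon-oxygen single bond becomes a double bond; the members of its class, steps that start from one molecule, drawn from two public data sets and recomputed here, share this pattern. For the class it counts which bonds change and which of them share an atom, nothing else in the molecule; no member has more than 10 non-hydrogen atoms.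

C9 has no hydrogen of its own in the reactant. It has three neighbours: C5, a methylene end joined to it by a double bond, and an unlabelled carbon that bears an amino group and is double-bonded to a further carbon with a methyl group on it. The amino group therefore stands one carbon away from C9. C5 also has three neighbours: C9, O4 and a carbonyl oxygen. H4 is the one hydrogen on the acid group, and O4 is bonded to C5 and H4 alone. The reacting atoms are C9, C5, O4 and H4, and at the saddle point they form a ring of four atoms. In this step O4-H4 breaks and C9-H4 forms. C5-C9 breaks, which parts the acid group from the carbon chain, and C5-O4 rises to a double bond. One molecule gives two. C9 now bears the former H4 in the place of the acid group, in `C=[CH:9]/C(N)=C\C`, and C5 stands in carbon dioxide, `O=[C:5]=[O:4]`, with a double bond to each oxygen.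

The two barriers are taken from the minimum at the reactant end of the path; one level serves throughout, B3LYP-D3(BJ)/def2-SVP, for geometries and harmonic frequencies too; free energies are for an ideal gas at 1 atm, 298.15 K; in this class one molecule passes through the saddle point. The Gibbs free energy of activation is the electronic barrier plus the changes in zero-point energy and thermal enthalpy, plus the entropy term, which is minus the temperature times the change in entropy. This step's barrier: 60.2 kcal/mol in electronic energy, 55.1 kcal/mol in free energy; the correction is -5.1 kcal/mol. The entropy term alone comes to -0.5 kcal/mol: a single molecule keeps its translation and nearly all its rotation on the way to the saddle point. The class is counted over 191 steps: their median correction is -5.2 kcal/mol, and four in five of them fall between -6.4 kcal/mol and -3.9 kcal/mol; the step told here lies inside that range. On a further step of the class take 5.2 kcal/mol off the electronic barrier and keep a margin of 1.3 kcal/mol: that held in at least four of five counted steps. Here: 55.0 kcal/mol with the median correction, 55.1 kcal/mol by the calculation: 0.1 kcal/mol apart, inside the margin.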